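Let me start with what the forecaster could see. It had the structures, the list of bonds that change, the level and the medium. It had no number from the calculation.

I look at the same drawing. The reactant is `[NH2:7][C@H:1]1COC1=O`, a four-membered lactone ring with an amino group on C1. C1 also carries H1. N7 carries H7. The products are `[H][H]` and the imine `[H]/N=C1/COC1=O`. In labels the whole step is `O=C1OC[C@@H:1]1[NH2:7]>>[H][H].[H]/[N:7]=[C:1]1/COC1=O`.

What has to happen? C1-H1 breaks. N7-H7 breaks. H7-H1 forms. N7-C1 rises to a double bond. The four reacting atoms C1, N7, H7 and H1 close a ring of four at the transition state. The lactone ring atoms beyond C1 keep their bonds as drawn.

Now the forecast. The forecaster reasoned that the two hydrogens must be pushed toward each other across that ring of four while the new double bond is still incomplete. It expected this kind of elimination to be among the most demanding unimolecular steps. The forecaster mistakenly thought that the carbonyl group next to C1 should help H1 leave with hydride character, when in fact that group withdraws electrons and works against hydride loss. It also expected the imine to be conjugated with that carbonyl group, which should stabilise the product side and bring the barrier down relative to a plain amine. On the geometry, the forecaster pictured H7-H1 as nearly made at the transition state, and it pictured N7-H7 as clearly stretched. The forecaster concluded that the transition state would look like the products.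

Now I turn to the calculation, geometry before energy. At the start the calculation gives a C1-H1 distance of 1.10 Å at the reactant end of the path and an N7-H7 distance of 1.02 Å. At the saddle point it gives lengths of 1.09 Å for H7-H1 and 1.55 Å for C1-H1 and 1.45 Å for N7-H7 at the transition state. For free dihydrogen at the end it gives an H7-H1 distance of 0.76 Å at the product end of the path.

How far has each bond gone? A convention comes here: the bond orders are of Wiberg's kind, in the IAO basis and the charges are IAO charges, at B3LYP-D3(BJ)/def2-SVP. By that count, H7-H1 has made 20% of its change in bond order at the transition state. That is less far along than the nearly made bond that the forecaster pictured. Next, C1-H1 has made 66% of its change in bond order. Then N7-H7 has made 79% of its change in bond order. For the bond between carbon and nitrogen the calculation gives N7-C1 with a bond order of 1.22. As an overall figure, on average the three forming and breaking bonds stand at 55% of their change in bond order. On the shape of the path, along the path the bonds change in one stage.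

What do the hydrogens carry? For H1 the calculation gives 0.15 e on H1 at the reactant end of the path and -0.11 e on H1 at the transition state. For H7 it gives 0.25 e on H7 at the reactant end of the path and 0.34 e on H7 at the transition state.

Now the energy. The convention: energies are given in electronic energy at M06-2X/def2-TZVP//B3LYP-D3(BJ)/def2-SVP in the gas phase, unless something else is named, and a barrier is counted from the minimum at the reactant end of the path. The calculation gives a 114.5 kcal/mol barrier in electronic energy above the minimum at the reactant end of the path at M06-2X/def2-TZVP//B3LYP-D3(BJ)/def2-SVP in the gas phase. For the step as a whole it gives a reaction energy of 33.9 kcal/mol in electronic energy between the minima at the two ends of the path at M06-2X/def2-TZVP//B3LYP-D3(BJ)/def2-SVP in the gas phase.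

I go through the verdicts one at a time. On the new bond between the hydrogens: the blind forecast of 1.02 Å for H7-H1 at the transition state came out 0.07 Å too short, which counts as a hit. On the bond from nitrogen to hydrogen: the forecast of 1.35 Å for N7-H7 came out 0.10 Å too short, which counts as a hit. On the position of the transition state: the blind forecast that the transition state would be late does not hold: this is a central transition state. On the barrier: the blind forecast of 80.0 kcal/mol for the barrier in electronic energy above the minimum at the reactant end of the path at M06-2X/def2-TZVP//B3LYP-D3(BJ)/def2-SVP in the gas phase came out 34.5 kcal/mol too low.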